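`C/[N:8]=[N+:3](\C)[N-:4]C(=O)C(F)(F)F.C[CH:6]=[CH2:1]`

A: What happens along the path when these two molecules join into a ring?

B: Two bonds have to be made, N8-C6 and N4-C1, in the reaction `C/[N:8]=[N+:3](\C)[N-:4]C(=O)C(F)(F)F.C[CH:6]=[CH2:1]>>C[N:8]1[N:3](C)[N:4](C(=O)C(F)(F)F)[CH2:1][C@H:6]1C`. The step drawn here, read from left to right, is a 1,3-dipolar cycloaddition of an azimine to an alkene. No bond is broken outright: N8-N3 drops to a single bond, and C6-C1 drops to a single bond.

Let us read the drawing atom by atom. N3 sits in the middle of the chain N8, N3, N4; it carries a methyl group and a formal positive charge. N8 carries a methyl group of its own and is double-bonded to N3. N4 carries the formal negative charge and bears a carbonyl group with a trifluoromethyl group on it. In the other molecule, C6 carries a methyl group and is double-bonded to C1, the methylene end. The labels pair N8 with C6 and N4 with C1. Each new bond joins a nitrogen to a carbon. C6 and C1 are the two carbons of the alkene, and the chain N8, N3, N4 supplies the three atoms on the other side of the new ring.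

The drawn product holds a five-membered ring of three nitrogens and two carbons. The formal charges on N3 and N4 are gone on the product side. The path in the calculation has the endo shape, with methyl as the reference group.

Now we can walk along that path. Barriers are counted from the complex of the two partners; unless something else is named they are given in electronic energy, in the gas phase, at B3LYP-D3(BJ)/def2-SVP. By bond order is meant the Wiberg bond order in the IAO basis, by charge the IAO charge.

Take the two atom pairs that are to be joined, N8 with C6 and N4 with C1. 26% into the stretch of the path in which the bonds change, the electronic energy at B3LYP-D3(BJ)/def2-SVP in the gas phase stands at 8.5 kcal/mol above the complex of the two partners; N8-C6 is 2.53 Å long (bond order 0.12), N4-C1 is 2.41 Å long (0.12).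

Where does the transition state lie on this path? The transition state comes at 55% of the stretch of the path in which the bonds change. How high is it? The calculation finds a barrier in electronic energy above the complex of the two partners at B3LYP-D3(BJ)/def2-SVP in the gas phase that comes to 13.9 kcal/mol. Beside it stands a barrier in electronic energy above the complex of the two partners at ωB97M-V/def2-TZVP//B3LYP-D3(BJ)/def2-SVP in the gas phase that comes to 20.3 kcal/mol.

How far have the bonds come at that point? Judged by how far the bond changes have come at the transition state, 39% on average (under 40% early, over 60% late), the transition state is early; the per cent of the stretch says where it lies on the way, which is another measure. Which of the two new bonds has come further there? At the transition state, N8-C6 and N4-C1 are about equally far along.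

Do N8-C6 and N4-C1 change together or one after the other? Along the path N8-C6 and N4-C1 change together. Along the path the bonds change in one stage. Bond by bond, N8-C6 is half changed at 62% of the stretch of the path in which the bonds change, and N4-C1 is half changed at 63% of that stretch.

Look once more at the pair N8 and C6, and at the pair N4 and C1. 75% into the stretch of the path in which the bonds change, the electronic energy at B3LYP-D3(BJ)/def2-SVP in the gas phase stands at 6.9 kcal/mol above the complex of the two partners; N8-C6 is 1.88 Å long (bond order 0.69), N4-C1 is 1.87 Å long (0.66).

At 75% of that stretch the path is not yet at its end: the energy there lies 35.5 kcal/mol above the minimum at the product end of the path. The calculation gives a reaction energy in electronic energy between the minima at the two ends of the path at B3LYP-D3(BJ)/def2-SVP in the gas phase that comes to -28.6 kcal/mol.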